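Four bonds are on my list in `Cl[c:4]1nc[cH:3][n:7][n:8]1.COc1ccccc1C[C:1]#[CH:9]>>COc1ccccc1C[c:1]1[cH:3]cn[c:4](Cl)[cH:9]1.[N:7]#[N:8]`: C4-C9 and C3-C1 form, C4-N8 and N7-C3 break. I look at the left side. There are six ring atoms in `Cl[c:4]1nc[cH:3][n:7][n:8]1`, three of them nitrogen. Chlorine stands on C4. N7 and N8 are neighbours, and they leave as `N#N`. The alkyne `[CH:9]#[C:1]Cc1ccccc1OC` brings C1, which carries the methylene link to the methoxyphenyl ring, and the terminal C9. Now the right side. The ring of `COc1ccccc1C[c:1]1[cH:3]cn[c:4](Cl)[cH:9]1` has six atoms, one of them nitrogen. C4 still holds the chlorine.

What is open? How many steps lie between these two ends? How high is the barrier? Does its value move with the kind of energy? Does it move with the starting point of the count?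

The step drawn here, read from left to right, is a Diels-Alder reaction of a triazine or pyridazine with an alkyne in which dinitrogen leaves in the same kinetic step. From the saddle point the path followed at this level leads down to the aromatic ring and dinitrogen; at the bicyclic adduct's geometry, far below the saddle point, it crosses a nearly flat shelf, falling only a little, without stopping at a minimum: on this path cycloaddition and loss of dinitrogen are one step.

I need a frame for the numbers: here the level is ωB97M-V/def2-TZVP//B3LYP-D3(BJ)/def2-SVP in the gas phase, energies are told in electronic energy and a barrier is measured from the separated molecules, save where something else is named. Bare electronic energy starts my ladder. The calculation gives a 20.6 kcal/mol barrier at ωB97M-V/def2-TZVP//B3LYP-D3(BJ)/def2-SVP in the gas phase, in electronic energy, above the separated molecules.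

I take the next rung. The computed value is a 21.4 kcal/mol barrier at ωB97M-V/def2-TZVP//B3LYP-D3(BJ)/def2-SVP in the gas phase, in electronic energy with zero-point energy, above the separated molecules.

On to enthalpy. I write down a 20.9 kcal/mol barrier at ωB97M-V/def2-TZVP//B3LYP-D3(BJ)/def2-SVP in the gas phase, in enthalpy, above the separated molecules.

I go one rung further. For the saddle point I note a 35.0 kcal/mol barrier at ωB97M-V/def2-TZVP//B3LYP-D3(BJ)/def2-SVP in the gas phase, in free energy (harmonic, 1 atm), above the separated molecules.

Now the soft vibrations. The treatment of low modes after Grimme places each vibration's entropy between that of a harmonic oscillator and that of a free rotor, closer to the rotor the softer the vibration, and it leaves zero-point energy and enthalpy harmonic. With that treatment I get a 35.9 kcal/mol barrier at ωB97M-V/def2-TZVP//B3LYP-D3(BJ)/def2-SVP in the gas phase, in free energy (low modes after Grimme, 1 atm), above the separated molecules.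

The standard state remains. I record a 33.1 kcal/mol barrier at ωB97M-V/def2-TZVP//B3LYP-D3(BJ)/def2-SVP in the gas phase, in free energy (harmonic, 1 M), above the separated molecules. Its partner value is a 34.0 kcal/mol barrier at ωB97M-V/def2-TZVP//B3LYP-D3(BJ)/def2-SVP in the gas phase, in free energy (low modes after Grimme, 1 M), above the separated molecules.

Now I move the zero. The two partners also form a complex, and that minimum stands at the reactant end of the path. My new count gives a 31.0 kcal/mol barrier at ωB97M-V/def2-TZVP//B3LYP-D3(BJ)/def2-SVP in the gas phase, in electronic energy, above the complex of the two partners. I repeat the count for free energy and find a 32.6 kcal/mol barrier at ωB97M-V/def2-TZVP//B3LYP-D3(BJ)/def2-SVP in the gas phase, in free energy (harmonic, 1 atm), above the complex of the two partners.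

How wide is the gap between the two zeros? Counted from the complex of the two partners the barrier in electronic energy at B3LYP-D3(BJ)/def2-SVP in the gas phase is 13.1 kcal/mol higher than counted from the separated molecules. Keep basis-set superposition in mind: with a double-zeta basis, partners that sit close use each other's basis functions, so the complex and the saddle point both come out a few kcal/mol too low relative to the separated molecules.

Last, I turn to where the step leads. The step has a -94.1 kcal/mol reaction energy at B3LYP-D3(BJ)/def2-SVP in the gas phase, in electronic energy, between the minima at the two ends of the path. The path closes with a -97.3 kcal/mol reaction energy at ωB97M-V/def2-TZVP//B3LYP-D3(BJ)/def2-SVP in the gas phase, in electronic energy, between the minima at the two ends of the path.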